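`COC[S@@:2](=O)[O:4][CH2:7][CH:3]=[C:9](C)C`

You have two bonds to deal with here: C9-S2 has to be made and C7-O4 has to be broken, in this reaction: `COC[S@@:2](=O)[O:4][CH2:7][CH:3]=[C:9](C)C>>COC[S@@:2](=O)(=[O:4])[C:9](C)(C)[CH:3]=[CH2:7]`. The step drawn here, read from left to right, is a [2,3] rearrangement of an allyl sulfinate to an allyl sulfone. What is the reactant? It is a sulfinate ester: S2 carries a methoxymethyl group and a doubly bonded oxygen, and its single bond to O4 leads on to the methylene carbon C7. What lies beyond C7? You reach C3, which bears one hydrogen and a double bond to C9, and C9 carries two methyl groups. Now the product, a sulfone. Its S2 holds two doubly bonded oxygens, O4 among them, and the new C9-S2 bond ties the sulfur directly to C9, the opposite end of the three-carbon chain. What happens to the remaining bonds? C9-C3 drops to a single bond, C3-C7 rises to a double bond, and O4-S2 rises to a double bond. At the saddle point the reacting atoms S2, O4, C7, C3 and C9 form a ring of five atoms. The level is B3LYP-D3(BJ)/def2-SVP throughout, and the kind of energy is electronic; a solvent model enters by single points alone, on the geometries optimised in the gas phase; each barrier stands above the reactant at its lowest located minimum. In the gas phase this step's barrier is 31.3 kcal/mol; in a conductor-like polarizable continuum model of toluene it is 29.1 kcal/mol, and the shift is -2.2 kcal/mol. Across the 96 steps counted in this class, this change of medium moves the barrier by -1.7 kcal/mol in the median; -2.4 kcal/mol to -1.4 kcal/mol covers eight of ten steps; this step is one of the counted; it lies within that span. For a further step that belongs to this class, take 1.7 kcal/mol off the value in the gas phase, and the result estimates that step's barrier in the conductor-like model of toluene, in most cases within 0.7 kcal/mol, the span's greatest distance from the median; the margin tells how well the one medium's barrier can stand in for the other's, nothing on the continuum model's accuracy. For the step at hand, 31.3 kcal/mol less 1.7 kcal/mol gives 29.6 kcal/mol; computed in the conductor-like model of toluene, the barrier is 29.1 kcal/mol; the two lie 0.5 kcal/mol apart, inside the margin; with nothing taken off the gap would be 2.2 kcal/mol.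

How often such an estimate holds was counted on some computed cases of the class; for further cases it may hold less often.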